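Trust only the drawing at this stage: `C1CN(C(=O)C[OH:7])CCN1c1ccc(cc1F)C1C[C@@H](ON=1)CNC(=O)C.C1CCN(C1)c1cc[n+:9](cc1)[C:4](C(C)C)=O.[O-:6]C(C(C)C)=O>>O=C(C)NC[C@@H]1ON=C(c2cc(c(N3CCN(C(=O)C[O:7][C:4](C(C)C)=O)CC3)cc2)F)C1.[OH:6]C(=O)C(C)C.C1CCN(C1)c1cc[n:9]cc1`. What sits at the reacting atoms? O7 carries H7 and stands on a methylene group, and that methylene is attached to the amide carbonyl of the substrate. C4 is the carbonyl carbon of the isobutyryl pyrrolidinopyridinium: it bears a doubly bonded oxygen and an isopropyl group, and its third bond goes to N9, the ring nitrogen that carries the formal positive charge. The pyrrolidine ring stands on the ring carbon opposite N9. O6 belongs to the isobutyrate and carries the formal negative charge. Comparing the two sides of the arrow, O7-C4 forms, H7-O6 forms, C4-N9 breaks and O7-H7 breaks. As drawn, the step is an acyl transfer from an acyl pyridinium ion to an alcohol, with a carboxylate taking the proton.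

The drawing leaves several things open. How close has O7 come to C4 in the transition structure? How long is C4-N9 there? Where does H7 sit between O7 and O6? The optimised transition state has 1.94 Å for O7-C4 and 1.24 Å for H7-O6 and 1.52 Å for C4-N9 and 1.18 Å for O7-H7. Does a single length mean anything without a reference beside it? The references come from the two sides of the arrow. In the reactant the computation shows C4-N9 of length 1.46 Å at the reactant end of the path and O7-H7 measuring 1.00 Å at the start of the path. In the product there is O7-C4 measuring 1.37 Å at the path's end beside H7-O6 measuring 0.98 Å at the path's product end.

A sceptic asks next what bonding those distances carry. In what follows, the bond orders are Wiberg values, from GFN2-xTB. What does C4 hold on its two sides at the saddle point? It has a bond order of 0.32 for O7-C4 in the transition structure beside a bond order of 0.83 for C4-N9. And what does H7 hold between its two oxygens at the saddle point? It shows a bond order of 0.44 for O7-H7 beside a bond order of 0.39 for H7-O6.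

Only now comes the energy: what does this arrangement cost? Both geometries and energies are those of a neural network potential named OrbMol v2. The potential approximates ωB97M-V/def2-TZVPD. Every electronic energy carries a correction from a small network taught on like steps at the potential's target DFT level. One convention is needed here: barriers are counted from the starting minimum, as gas-phase electronic energy; in that minimum the molecules lie together as a single complex. How high is the barrier, then? The calculation yields an activation barrier of 10.6 kcal/mol. And where does the step finish on the energy scale? The computed step has a reaction energy of -12.0 kcal/mol from the first minimum to the last, with the products together as one complex. The barrier counts from one arrangement and conformer of the partners, and a lower one may exist. The electronic energies contain no zero-point energy, while a hydrogen moves in this step. At the end of this path the pyridine has left the carbon; a shallow tetrahedral adduct on the way is not ruled out at the reference level.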